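Which bonds have to be made and which given up in `O=[C:6]=[CH2:4].C[Si](C)(C)[C:2](C)=[C:3]=O>>C[Si](C)(C)[C@:2]1(C)[C:6](=O)[CH2:4][C:3]1=O`? Two bonds form, C4-C3 and C6-C2. Nothing breaks outright: C4-C6 drops to a single bond and C2-C3 drops to a single bond. Every atom of the two partners stays in the product.

What does each partner bring? The parent ketene has a methylene end, C4, double-bonded to C6, and C6 carries the carbonyl oxygen. The silyl ketene has the same cumulated arrangement: C3 carries the carbonyl oxygen and is double-bonded to C2, and C2 bears a methyl group and a trimethylsilyl group.

How are the two units joined? C4 of the parent ketene binds C3 of the silyl ketene, and C6 of the parent ketene binds C2 of the silyl ketene. Reading round the product from C2 gives C6, C4, C3 and back to C2, so four carbons close a four-membered ring. The product is a cyclobutanedione whose two carbonyl carbons, C3 and C6, stand opposite one another, with the methylene carbon C4 between them on one side and C2 between them on the other.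

What has changed at each ring atom? C2 is now a quaternary carbon with four single bonds: to the methyl group, to silicon, to C3 and to C6. C3 and C6 each keep a carbon-oxygen double bond and each have two carbon-carbon single bonds in the ring. C4 keeps its two hydrogens and is bonded to C3 and C6.

Each number in a solvent rests on single points at the gas-phase geometries, in electronic energy at B3LYP-D3(BJ)/def2-SVP, and is set against the gas phase; the barrier is counted from the complex of the two partners; up to 0.5 kcal/mol counts as about the same. The calculation finds a barrier of 30.7 kcal/mol in the gas phase.

Acetonitrile lowers the barrier by 6.1 kcal/mol in the conductor-like model and lowers it by 7.1 kcal/mol in SMD. Toluene lowers the barrier by 3.2 kcal/mol in the conductor-like model and lowers it by 3.7 kcal/mol in SMD. Of the two solvents in the conductor-like model, acetonitrile gives the lower barrier, by 2.9 kcal/mol.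

The charges are IAO charges. The labelled atoms are the four carbons C2, C3, C4 and C6 of the ring as drawn in the product, where C4-C3 and C6-C2 form, C4-C6 drops to a single bond and C2-C3 drops to a single bond. The labelled atoms bear 0.25 e less charge, whatever its sign, at the transition state than at the reactant end of the path. In every 100 steps computed alike whose labelled atoms bear over 0.10 e less charge, signs aside, at the transition state, acetonitrile in the conductor-like model lowers the barrier in 31, raises it in 33 and leaves it about the same in 36: this step belongs to the 31 with the lower barrier; in SMD acetonitrile lowers this step's barrier.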